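Problem as set: acetaldehyde and vinylhydrazine combine in one step to a single product, `C[CH:7]=[O:9].C=[CH:2][NH:6]N>>C=[CH:2][O:9][CH:7](C)[NH:6]N`. How high is the barrier, and how long are C7-N6, O9-C2 and N6-C2 at the transition state? The convention for the energies comes next: what follows is electronic energy at B3LYP-D3/TZVP in the gas phase wherever nothing else is named, with each barrier counted from the separate reactants, each as the data set optimised it on its own. The energies are the RGD1 data set's own, at B3LYP-D3/TZVP; the set assigned the saddle point to this reaction with a trained classifier and reports no path followed from it at a DFT level; bond orders and charges are ours, at B3LYP-D3(BJ)/def2-SVP on the data set's geometries.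

Solution. I read the drawn structures side by side. In the reactants C7 and O9 are the carbonyl carbon and oxygen of `C[CH:7]=[O:9]`, and C7 also carries a methyl group. In `C=[CH:2][NH:6]N` N6 is bonded to the vinyl carbon C2 and to a terminal amino nitrogen. In the product `C=[CH:2][O:9][CH:7](C)[NH:6]N` N6 sits on C7 and O9 sits on C2. So C7-N6 forms, O9-C2 forms, and N6-C2 breaks. C7-O9 drops to a single bond. The four reacting atoms C7, O9, C2 and N6 make a ring of four at the saddle point, so this is a four-centre exchange.

What would one guess from the structures alone? The forecaster reasoned that a small-ring exchange that cleaves a sigma bond at carbon should have poor orbital overlap, so that the barrier should exceed that of a plain polar addition to a carbonyl group. It reasoned that the product should not be strongly stabilised against the reactants, so that the thermodynamics would give the barrier no real help. The forecaster thought that the second amino group should make N6 a strong nucleophile toward C7. It therefore expected a long but real partial bond between C7 and N6 at the saddle point. The forecaster argued that C2 would have to rehybridise while trading nitrogen for oxygen, and, mistakenly, that the vinyl group could support positive charge at C2 (C2 is itself a vinyl carbon, and a vinyl cation is poorly stabilised). From this it expected a still long distance between O9 and C2.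

Now the height of the saddle point. The calculation gives a barrier of 48.4 kcal/mol in electronic energy at B3LYP-D3/TZVP in the gas phase (above the separate reactants, each as the data set optimised it on its own). On the height: the blind forecast of 38.0 kcal/mol for the barrier in electronic energy at B3LYP-D3/TZVP in the gas phase (above the separate reactants, each as the data set optimised it on its own) came out 10.4 kcal/mol too low. For the balance of the two sides the calculation gives a reaction energy of -6.5 kcal/mol in electronic energy at B3LYP-D3/TZVP in the gas phase (between the molecules of the two sides, each as the data set optimised it on its own). For the back reaction it gives a reverse barrier of 54.8 kcal/mol in electronic energy at B3LYP-D3/TZVP in the gas phase (above the product as the data set optimised it on its own).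

Next the geometry of the four-membered ring. The calculated saddle point shows 1.52 Å for C7-N6 and 1.74 Å for O9-C2 and 1.66 Å for N6-C2 at the transition state. On the bond to nitrogen: the forecast of 1.90 Å for C7-N6 came out 0.38 Å too long. On the bond to oxygen: the forecast of 2.10 Å for O9-C2 came out 0.36 Å too long.

How far has each bond changed? A note to myself on the definitions: charges are IAO charges and bond orders are Wiberg bond orders in the IAO basis, at B3LYP-D3(BJ)/def2-SVP on the data set's geometries. For the two new bonds, the bond order of O9-C2 at the transition state, 0.55, is smaller than that of C7-N6, 0.87. The breaking bond keeps a bond order of 0.68 for N6-C2 at the transition state, and the former carbonyl bond shows a bond order of 1.05 for C7-O9. Expressed as shares of the change, C7-N6 stands at 86% of its change in bond order, and O9-C2 stands at 52% of its change in bond order. For the breaking bond, N6-C2 stands at 41% of its change in bond order. Comparing the nitrogen bond with each of the others: C7-N6 is further along than O9-C2 at the transition state, and at the transition state, C7-N6 is further along than N6-C2. The calculation also gives a synchronicity of 0.78 at the transition state. On the position of the saddle point: on average the three forming and breaking bonds stand at 60% of their change in bond order at the transition state, and this is a central transition state.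

Where does the charge sit in the ring? The calculation puts a charge of -0.55 e on O9 at the transition state and a charge of 0.21 e on C7. On the other pair of atoms it puts a charge of 0.08 e on C2 and a charge of -0.06 e on N6.

The answer: a barrier of 48.4 kcal/mol in electronic energy at B3LYP-D3/TZVP in the gas phase (above the separate reactants, each as the data set optimised it on its own); C7-N6 at 1.52 Å and O9-C2 at 1.74 Å and N6-C2 at 1.66 Å at the transition state.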